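The forecaster had the two drawn structures, the list of bonds that change, and the method and medium to be used. It had no geometry, no energy and no charge from the calculation. That is roughly where a chemist stands when sketching a step on paper.

The starting material is `C#CCONCC`, with the reacting atoms marked as in `C#C[CH2:6][O:7][NH:2]CC`. The methylene carbon C6 carries the alkyne on one side and is bonded to O7 on the other. O7 is bonded to N2, and N2 bears a hydrogen and an ethyl group. In the product `C#C[CH2:6][N@@H+:2](CC)[O-:7]` the same methylene carbon sits on nitrogen, which now has four substituents and a formal positive charge, while O7 keeps only its bond to nitrogen and has a formal negative charge. The bond C6-O7 breaks and the bond C6-N2 forms. The bond between nitrogen and oxygen is drawn in both structures, so the carbon moves from one atom to its direct neighbour.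

The forecaster pictured a tight three-atom arrangement of C6, N2 and O7, with the migrating carbon bridging both heteroatoms. It reasoned that the product would lie much above the reactant, since charge is separated onto adjacent atoms with no solvent to help. The forecaster argued that the alkyne next to C6 could ease the partial positive character on the migrating carbon somewhat. A cramped three-centre saddle point on top of a costly reaction should, in the forecaster's view, put the barrier high. The forecaster concluded that the transition state should look like the product and would therefore be late. Both partial bonds were expected to be stretched to about the same length, with the carbon slightly closer to nitrogen.

Now to the optimised structures, beginning with the bond to be given up. The starting geometry has C6-O7 at 1.41 Å at the reactant end of the path. In the saddle-point structure one finds C6-O7 at 1.87 Å at the transition state. On this distance, the forecast of 2.02 Å for C6-O7 came out 0.15 Å too long, which counts as a hit. The new bond comes next, and the same structure has C6-N2 at 1.79 Å. The forecast of 1.92 Å for C6-N2 came out 0.13 Å too long, which counts as a hit. For reference, the finished product shows C6-N2 at 1.52 Å at the product end of the path.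

How does the electron distribution respond along the way? A word on definitions is needed here: the charges are IAO charges and the bond orders are of Wiberg's kind, in the IAO basis, at B3LYP-D3(BJ)/def2-SVP. Oxygen goes from O7 with a charge of -0.33 e at the reactant end of the path to O7 with a charge of -0.58 e at the transition state. Nitrogen goes from N2 with a charge of -0.24 e at the reactant end of the path to N2 with a charge of -0.07 e at the transition state. The migrating carbon has C6 with a charge of -0.04 e at the reactant end of the path and C6 with a charge of -0.02 e at the transition state.

The bond orders say how far the exchange has gone at the top of the path. The calculation finds C6-N2 with a bond order of 0.49 and C6-O7 with a bond order of 0.39. Expressed as progress, C6-N2 has covered 55% of the way to its product bond order, and C6-O7 has covered 65% of the way to its product bond order. Over both bonds, the two forming and breaking bonds have made 60% of their change in bond order on average. The computed path also carries a synchronicity of 0.92 at the transition state, and the path has a single stage. Concerning where the saddle point lies between the two ends, the blind forecast that the transition state would be late does not hold: the saddle point is central.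

What remains is the cost in energy. The convention is this: unless something else is named, an energy here is an electronic energy at M06-2X/def2-TZVP on geometries from B3LYP-D3(BJ)/def2-SVP in the gas phase, and a barrier is counted from the minimum at the reactant end of the path. From reactant to product the computation returns a 10.9 kcal/mol reaction energy in electronic energy between the minima at the two ends of the path at M06-2X/def2-TZVP//B3LYP-D3(BJ)/def2-SVP in the gas phase. The climb to the saddle point comes out as a barrier of 77.3 kcal/mol in electronic energy above the minimum at the reactant end of the path at M06-2X/def2-TZVP//B3LYP-D3(BJ)/def2-SVP in the gas phase. Against that figure, the blind forecast of 55.0 kcal/mol for the barrier in electronic energy above the minimum at the reactant end of the path at M06-2X/def2-TZVP//B3LYP-D3(BJ)/def2-SVP in the gas phase came out 22.3 kcal/mol too low.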